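`O[C:5](O)=[O:2].C=CC(O)[CH3:1]`

C5-C1 has to form, O2-H1 has to form and C1-H1 has to break, and the reaction as drawn shows the labels on all of their atoms except the hydrogen: `O[C:5](O)=[O:2].C=CC(O)[CH3:1]>>C=CC(O)[CH2:1][C:5](O)(O)[OH:2]`. What is called its class here: steps of two public data sets, computed anew, whose bonds form, break and change in order between the same elements and in the same pattern as this one's.

On the left stand two neutral molecules. One is carbonic acid, `[O:2]=[C:5](O)O`: its central carbon C5 bears two hydroxyl groups and a double bond to the oxygen O2. The other is a four-carbon secondary alcohol, `C=CC([CH3:1])O`. Its carbinol carbon bears a hydroxyl group, one hydrogen, a vinyl group and a methyl group. The methyl carbon is C1, and it has three hydrogens, one of which is H1. The vinyl group and the hydroxyl group of the alcohol carry no labels and stand unchanged on both sides of the drawn reaction, as do the two hydroxyl groups on C5.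

In this step the two molecules become one, with nothing lost from either. C5-C1 forms, a new carbon-carbon bond between the methyl carbon of the alcohol and the central carbon of the acid. C1-H1 breaks, and H1 goes to the oxygen, where O2-H1 forms. C5-O2 drops to a single bond. At the saddle point the reacting atoms C1, H1, O2 and C5 form a ring of four atoms. The product is `C=CC(O)[CH2:1][C:5](O)(O)[OH:2]`: C5 now bears three hydroxyl groups and C1, and C1 is a methylene carbon with two hydrogens, linking C5 to the carbinol carbon.

Counted from the separated molecules: electronic energies, gas phase, geometries from B3LYP-D3(BJ)/def2-SVP throughout. The barrier of this step: 82.0 kcal/mol at B3LYP/def2-SVP; 75.4 kcal/mol at B3LYP-D3(BJ)/def2-SVP; the move, -6.6 kcal/mol. The 89 steps of its class computed alike show -4.8 kcal/mol in the median for that change, eight of ten between -6.6 kcal/mol and -3.8 kcal/mol: this step lies at the lower edge of that span. What to allow for on a next step of this class computed alike: 1.8 kcal/mol around the barrier at B3LYP/def2-SVP with the class's median added, as in eight of ten or more of these steps. For this step too the sum came within the allowance: 77.2 kcal/mol, 1.8 kcal/mol from its barrier at B3LYP-D3(BJ)/def2-SVP; without the median added the miss is 6.6 kcal/mol; this step is one of the 89 steps counted.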